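`C[Si](C)(C)[N:4]=[N+:5]=[N-:3].COC[C:8]#[CH:7]`

Two azides, one change: the group on N4. In one reaction N4 carries a trimethylsilyl group, `C[Si](C)(C)N=[N+]=[N-]`; in the other it carries a 4-(trifluoromethyl)phenyl group, `[N-]=[N+]=Nc1ccc(C(F)(F)F)cc1`. The partner is the same both times, the alkyne `C#CCOC`. With labels, the trimethylsilyl case runs `C[Si](C)(C)[N:4]=[N+:5]=[N-:3].COC[C:8]#[CH:7]>>COC[c:8]1[n:3][n:5][n:4]([Si](C)(C)C)[cH:7]1`.

Reading the drawing, N4 bonds to C7, the alkyne carbon that carries the hydrogen, and N3 at the other end of the azide bonds to C8, the carbon that carries the methoxymethyl arm. Two bonds form, and N4, N5 and N3 end up in the new ring beside C7 and C8, with N5 between N3 and N4. The group that was changed stands directly on an atom that gains a bond.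

What does the swap do to the barrier? How long is each new bond at the transition state with each group? Where does each reaction end?

For the energies, the level is ωB97M-V/def2-TZVP//B3LYP-D3(BJ)/def2-SVP in the gas phase and the energies are given in electronic energy, unless something else is named; a barrier is counted from the separated molecules. In the calculation, from the 4-(trifluoromethyl)phenyl member to the trimethylsilyl member the barrier in electronic energy above the separated molecules at ωB97M-V/def2-TZVP//B3LYP-D3(BJ)/def2-SVP in the gas phase goes up by 1.7 kcal/mol, from 18.7 kcal/mol to 20.4 kcal/mol.

Now the transition states, where the reacting atoms form a ring of five atoms. The changed group stands on N4. The bond to look at next is N4-C7. In the optimised structures, N4-C7 at the transition state of the 4-(trifluoromethyl)phenyl member, 2.23 Å, is longer than that bond at the transition state of the trimethylsilyl member, 2.14 Å. At the other end of the azide, N3-C8 at the transition state of the trimethylsilyl member, 2.17 Å, is longer than that bond at the transition state of the 4-(trifluoromethyl)phenyl member, 2.13 Å. Inside the 4-(trifluoromethyl)phenyl member, N3-C8 at the transition state of the 4-(trifluoromethyl)phenyl member, 2.13 Å, is shorter than N4-C7, 2.23 Å.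

Distances are one measure of a forming bond, and bond orders are another; for these, the bond orders are of Wiberg's kind, in the IAO basis, at B3LYP-D3(BJ)/def2-SVP. At the transition state of the trimethylsilyl member, N4-C7 and N3-C8 are about equally far along, and at the transition state of the 4-(trifluoromethyl)phenyl member, N3-C8 and N4-C7 are about equally far along. Setting the two members side by side, the two members are about the same in the share of its change in bond order that N4-C7 has made and the share of its change in bond order that N3-C8 has made, all at the transition state. How far along the path does each structure stand? The transition state is early in both members.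

Both reactions end in a five-membered ring, `COCc1cn([Si](C)(C)C)nn1` and `COCc1cn(-c2ccc(C(F)(F)F)cc2)nn1`. For the step as a whole, the reaction energy in electronic energy between the separate, relaxed molecules of the two sides at ωB97M-V/def2-TZVP//B3LYP-D3(BJ)/def2-SVP in the gas phase for the 4-(trifluoromethyl)phenyl member, -72.4 kcal/mol, is lower than that for the trimethylsilyl member, -68.9 kcal/mol. Looking again at the barriers, the barrier in electronic energy above the separated molecules at B3LYP-D3(BJ)/def2-SVP in the gas phase for the 4-(trifluoromethyl)phenyl member, 12.6 kcal/mol, is lower than that for the trimethylsilyl member, 15.0 kcal/mol.

Does the N4-C7 distance at the transition state go along with the barrier in this pair?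

In this pair the lower barrier in electronic energy above the separated molecules at ωB97M-V/def2-TZVP//B3LYP-D3(BJ)/def2-SVP in the gas phase goes with the longer N4-C7 distance at the transition state.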